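`O=[C:8]=[CH:1]F.CCOC[CH:9]=[O:4]`

The bonds to make, C1-C9 and C8-O4, and the bonds to pare down, C1-C8 and C9-O4, all stand in this drawing: `O=[C:8]=[CH:1]F.CCOC[CH:9]=[O:4]>>CCOC[C@H:9]1[C@H:1](F)[C:8](=O)[O:4]1`. As drawn, from left to right, this step is a [2+2] cycloaddition of a ketene with a carbonyl compound to a beta-lactone.

The ketene is a small molecule, fluoroketene. Its central carbon C8 has a double bond to its own oxygen and a double bond to C1, and C1 carries one fluorine and one hydrogen. The other partner is an aldehyde, ethoxyacetaldehyde. Its carbonyl carbon C9 has a double bond to O4, carries one hydrogen, and is joined to a methylene group. That methylene carbon is bonded to the ether oxygen, and the ether oxygen to an ethyl group. Each partner thus brings one pair of bonded atoms to the new ring: the ketene brings C1 and C8, the aldehyde brings C9 and O4.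

Now walk round the reacting atoms. A new bond C1-C9 forms between the fluorine-bearing carbon of the ketene and the carbonyl carbon of the aldehyde. A new bond C8-O4 forms between the central carbon of the ketene and the aldehyde oxygen. C1-C8 drops to a single bond. C9-O4 drops to a single bond. The oxygen on C8 keeps its double bond and ends up as the carbonyl oxygen of the lactone. Nothing leaves: every atom of both partners ends up in the one product.

The product has a four-membered ring of three carbons and one oxygen. Read round it, the ring runs from C9 to C1, on to C8, on to O4 and back to C9. C8 is now the lactone carbonyl carbon. Next to it, C1 carries the fluorine and a hydrogen. C9 carries the ethoxymethyl chain and a hydrogen, and it is bonded to the ring oxygen O4. The fluorine stays on C1 and the ethoxymethyl chain stays on C9 from start to end. The product is drawn with a set configuration at C1 and at C9, two stereocentres that neither starting molecule has.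

Counted from the complex of the two partners, the energies are electronic, at B3LYP-D3(BJ)/def2-SVP in the gas phase; how far a bond has come is measured by the share made of its change in Wiberg bond order from end to end of the path. 15.9 kcal/mol is the barrier, -37.4 kcal/mol the reaction energy. The saddle point in numbers: C1-C9 2.49 Å (bond order 0.23) and C8-O4 1.72 Å (bond order 0.49). There the two forming bonds have come 34% of their way on the mean; in its class, 342 steps computed alike, the median is 34% and eight of ten lie between 29% and 41%: this step lies inside that span. Halved at the median of their reaction energies, -30.7 kcal/mol, these steps show a median of 32% at the saddle points of the more downhill half and of 36% in the other half: 4 points apart, the more downhill half the less far along, but step by step the tie is weak (a correlation of +0.33 between reaction energy and progress; under +0.50): in this class the two halves do not part clearly; this step is of the more downhill half. Over 87 classes computed alike the classes' saddle points lie at a median of 27% in the most downhill third of the classes, by their median reaction energies (-107.9 kcal/mol to -31.5 kcal/mol), of 39% in the middle third and of 51% in the third at the uphill end (-9.5 kcal/mol to +39.7 kcal/mol); this step's class, at -30.7 kcal/mol, stands in the middle third; for related steps textbooks know this direction, the more downhill the earlier the saddle point, as the Hammond postulate. Eight of ten or more of the steps of this step's class keep within 7 points of its median; allow for as much on a next step of the class.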